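Take the drawing: `c1(C2CCCCC2)c2c(cc(C(=O)O)cc2)n([c:9]1[CH:8]=[CH2:4])CC(=O)N1CCC(CC1)N(C)C.C1CCC[CH:2]C1>>C1CCC[CH:2](C1)[CH2:4][CH:8][c:9]1n(CC(=O)N2CCC(N(C)C)CC2)c2cc(C(=O)O)ccc2c1C1CCCCC1`. The forecaster thought of the cyclohexyl radical as a secondary and fairly nucleophilic alkyl radical. The step is an addition of a carbon radical at the unsubstituted end of a vinyl arene. C4 is the methylene end of the vinyl group, and C8 is its inner carbon, bonded to C9 of the five-membered ring. C9 is also bonded to the ring nitrogen, and the neighbouring ring carbon carries a cyclohexyl group. The ring nitrogen carries a side chain with an amide, and the benzene ring carries a carboxylic acid group. In the product C4-C2 is a new bond, C4-C8 becomes a single bond, and C8 bears the unpaired electron.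

The forecaster reasoned that the new bond should turn C8 into a radical stabilised by the ring through C9. It argued that trading a pi bond for a sigma bond should be clearly exothermic. The forecaster concluded that the transition state should therefore come early. Attack at the unsubstituted end of the alkene was expected to be easy. Two things should keep the barrier from vanishing. The forecaster argued that the radical carbon C2 would need to pyramidalise and would meet some repulsion from its ring methylene groups. It also reasoned that the vinyl group would be twisted somewhat out of the ring plane, which would cost some delocalisation at C8 unless the group rotated. The forecaster judged that polar help for a nucleophilic radical would be weak on an electron-rich indole. It reasoned that dispersion contact between the partners would add a little to the apparent barrier. The forecaster concluded that an early transition state should carry a long forming bond.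

Now for the calculation. Both geometries and energies rest on a neural network potential, OrbMol v2. Gas-phase electronic energy is meant, measured from the partners' complex.

The calculation puts the step at a barrier of 6.6 kcal/mol. The blind forecast of 6.5 kcal/mol for the barrier proved 0.1 kcal/mol too low. Next comes a -33.2 kcal/mol reaction energy, between the two end minima. The start is one located arrangement of the partners, in one conformer, which need not be the lowest.

Turning to the geometry, the vinyl group carries C4-C8 measuring 1.33 Å at the path's start beside C8-C9 at 1.46 Å at the path's start. Then come C4-C8 measuring 1.36 Å in the transition state and C8-C9 measuring 1.45 Å at the transition state. Beside these stand C4-C8 measuring 1.50 Å at the product end of the path and C8-C9 measuring 1.38 Å at the product end of the path. The new bond stands at C4-C2 measuring 1.54 Å at the product end of the path. The same two carbons show C4-C2 at 2.40 Å at the saddle point. The forecast of 2.31 Å for C4-C2 was 0.09 Å too short. The potential approximates ωB97M-V/def2-TZVPD.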